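Two bonds have to be made in `C1CC1[C:4](C1CC1)=[S+:2][O-:9].C[C:5]#[C:3]Br>>C[C:5]1=[C:3](Br)[O:9][S:2][C:4]1(C1CC1)C1CC1`: C4-C5 and O9-C3. Take a pencil and find those atoms in the drawing. Which atoms are they? On the left, C4 carries two cyclopropyl rings and a double bond to S2. S2 bears the formal plus charge, and O9, bonded to S2, bears the formal minus charge. In the other molecule, C5 carries the methyl group, C3 carries the bromine, and the two are joined by a triple bond.

And what has to be broken? No bond is lost outright in the drawing. C4-S2 drops to a single bond. C5-C3 goes from triple to double. O9-S2 is drawn single on both sides.

Now read the right-hand side, `C[C:5]1=[C:3](Br)[O:9][S:2][C:4]1(C1CC1)C1CC1`. The new ring there has five members: one sulfur, one oxygen and three carbons. Walk round it with me: S2 to O9, O9 to C3, C3 to C5, C5 to C4, and C4 back to S2. You can see that C4 keeps both cyclopropyl rings, C3 keeps its bromine and C5 keeps its methyl group. The drawn product carries no formal charges.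

The step drawn here, read from left to right, is a 1,3-dipolar cycloaddition of a sulfine (a thiocarbonyl oxide) to an alkyne.

You need two conventions before you follow the atoms. The level is B3LYP-D3(BJ)/def2-SVP in the gas phase and the energies are given in electronic energy, unless something else is named; a barrier is counted from the complex of the two partners. Charges are IAO charges and bond orders are Wiberg bond orders in the IAO basis.

Now keep your eye on two pairs of atoms, C4 with C5 and O9 with C3. 24% into the stretch of the path in which the bonds change, the electronic energy at B3LYP-D3(BJ)/def2-SVP in the gas phase stands at 21.7 kcal/mol above the complex of the two partners; C4-C5 is 2.49 Å long (bond order 0.15), O9-C3 is 2.25 Å long (0.17).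

On the way to C4-C5 and O9-C3, where does the transition state lie? The transition state comes at 37% of the stretch of the path in which the bonds change. Judged by how far the bond changes have come, the transition state is early.

How high is the saddle point that C4, C5, O9 and C3 have to pass? The calculation gives a 23.7 kcal/mol barrier in electronic energy above the complex of the two partners at B3LYP-D3(BJ)/def2-SVP in the gas phase, and beside it stands a 31.4 kcal/mol barrier in electronic energy above the complex of the two partners at ωB97M-V/def2-TZVP//B3LYP-D3(BJ)/def2-SVP in the gas phase.

How many stages does the path have, you ask? The path has a single stage.

Now go back to your two pairs, C4 with C5 and O9 with C3, on the far side of the saddle point. 96% into the stretch of the path in which the bonds change, the electronic energy at B3LYP-D3(BJ)/def2-SVP in the gas phase stands at 27.4 kcal/mol below the complex of the two partners; C4-C5 is 1.72 Å long (bond order 0.88), O9-C3 is 1.40 Å long (1.01).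

Note that the point at 96% of that stretch is not the path's end: its energy stands 25.9 kcal/mol above the minimum at the product end of the path. The step has a reaction energy in electronic energy between the minima at the two ends of the path at B3LYP-D3(BJ)/def2-SVP in the gas phase that comes to -53.3 kcal/mol. A basis as small as def2-SVP describes oxidised sulfur poorly. With the geometries unchanged, a better level, ωB97M-V/def2-TZVP, gives this step a reaction energy of -46.4 kcal/mol.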